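Note to self, start with what sits on the reacting atoms in `C[Si](C)(C)O[C:3]1=[CH:4][CH2:2][N:7]=[N:6][C@H:5]1C>>C[Si](C)(C)O/[C:3](=[CH:5]/C)[CH:4]=[CH2:2].[N:6]#[N:7]`. C5 carries a methyl group and one hydrogen and is drawn as a stereocentre, C2 is a methylene bonded to N7, and C3, bonded to C5, bears a trimethylsilyloxy group through its oxygen. As drawn, from left to right, this step is a retro-Diels-Alder loss of dinitrogen from a 3,6-dihydropyridazine to a diene. The left side is a single molecule, a six-membered ring with two adjacent nitrogens joined by a double bond and one carbon-carbon double bond. In the drawing those are N7-N6 and C3-C4. The right side holds two molecules: dinitrogen and an open-chain diene whose carbon chain runs C2, C4, C3, C5 and ends in the methyl group. Two bonds break, C5-N6 and C2-N7, and no pair of atoms gains a connection that was absent on the left. C5-C3 rises to a double bond, C4-C2 rises to a double bond, and C3-C4 drops to a single bond. N7-N6 rises to a triple bond. C5 is an alkene carbon on the right, and across C5-C3 the drawing puts the methyl group trans to the oxygen. A reaction energy is the difference between the separate, relaxed molecules of the two sides; both levels are run on one set of geometries, from B3LYP-D3(BJ)/def2-SVP; the energies are electronic, in the gas phase. The reaction energy of this step is -33.8 kcal/mol at B3LYP/def2-SVP, -30.2 kcal/mol at B3LYP-D3(BJ)/def2-SVP; the shift is +3.6 kcal/mol. Among the 345 steps counted for this class, shifts run from +3.3 kcal/mol to +5.6 kcal/mol in eight cases of ten, with a median of +3.9 kcal/mol; this step is among those counted and lies inside that span. With a further step of this class in hand, the class's rule gives its reaction energy at B3LYP-D3(BJ)/def2-SVP as the one at B3LYP/def2-SVP plus 3.9 kcal/mol; the margin is 1.7 kcal/mol (how far the span above reaches from its median); such a margin covers the move from one level to the other and says nothing of the error left at the second. This step by the rule: -33.8 kcal/mol plus 3.9 kcal/mol comes to -29.9 kcal/mol, where B3LYP-D3(BJ)/def2-SVP gives -30.2 kcal/mol; the difference, 0.3 kcal/mol, is inside the margin.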